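`CC(=O)/[CH:5]=[N+:9](/C)[O-:7].C[C:6]([N+](=O)[O-])=[CH2:3]`

Two bonds have to be made here: C5-C3 forms, and O7-C6 forms. Nothing in the drawing breaks outright. Let me set the molecules down and read them. One partner is `CC(=O)/[CH:5]=[N+:9](/C)[O-:7]`. It carries an acetyl group on C5, a double bond from C5 to N9, a methyl group on N9, and O7 with a formal negative charge next to the positive N9. The other partner is `C[C:6]([N+](=O)[O-])=[CH2:3]`. C3 is its methylene end. C6 bears a methyl group and a nitro group. The product is `CC(=O)[C@H:5]1[N:9](C)[O:7][C@@:6](C)([N+](=O)[O-])[CH2:3]1`.

I trace the ring in the product. C5 is joined to N9, N9 to O7, O7 to C6, C6 to C3, and C3 back to C5. That is a ring of five atoms. In the drawing C5-N9 drops to a single bond. Likewise C3-C6 drops to a single bond. The reacting atoms also form a ring of five atoms at the transition state, and the calculation has it as exo, with the acetyl partner s-trans.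

My questions are these. Where on the path does the transition state lie? How high is it? Do the two new bonds change together or one after the other?

I need conventions in place now. For energies: barriers are counted from the complex of the two partners; unless something else is named they are given in electronic energy, in the gas phase, at B3LYP-D3(BJ)/def2-SVP. For bonds: the bond orders are of Wiberg's kind, in the IAO basis.

I start at the reactant end and look at the two gaps that must close, carbon to carbon and oxygen to carbon. In the calculation, at 2% of the stretch of the path in which the bonds change the electronic energy at B3LYP-D3(BJ)/def2-SVP in the gas phase is 6.6 kcal/mol above the complex of the two partners, with C5-C3 at 2.67 Å (bond order 0.06), O7-C6 at 2.60 Å (0.05).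

Next I look for the top of the profile. According to the computed path, the transition state comes at 43% of the stretch of the path in which the bonds change. On its character, judged by how far the bond changes have come, the transition state is early. The climb itself comes out as a barrier in electronic energy above the complex of the two partners at B3LYP-D3(BJ)/def2-SVP in the gas phase that comes to 15.6 kcal/mol. Single-point energies on the same geometries give a barrier in electronic energy above the complex of the two partners at ωB97M-V/def2-TZVP//B3LYP-D3(BJ)/def2-SVP in the gas phase that comes to 18.1 kcal/mol.

Now I go past the top, toward the product end, and look at the same two contacts again. I want the length and the bond order of each, side by side. There, at 75% of the stretch of the path in which the bonds change the electronic energy at B3LYP-D3(BJ)/def2-SVP in the gas phase is 1.8 kcal/mol above the complex of the two partners, with C5-C3 at 1.62 Å (bond order 0.89), O7-C6 at 1.86 Å (0.64).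

One question is left, the sequence of the two new bonds. I want a marker for each bond on its own. For the carbon-carbon contact, C5-C3 reaches half of its change at 45% of the stretch of the path in which the bonds change. For the oxygen-carbon contact, O7-C6 reaches half of its change at 64% of that stretch. Does an intermediate sit between these two markers? On that point, the path runs in one stage. As for the sequence, along the path O7-C6 lags behind C5-C3.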